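Notes on this one. Start at the carbonyl of `C[Si](C)(C)[C:1]([CH2:5][SiH:8](C)C)=[O:3]`: C1 carries O3 through a double bond, with a trimethylsilyl group on one side and C5 on the other. C5 is a methylene with two hydrogens, and its remaining bond goes to Si8. Si8 bears two methyl groups and one hydrogen. That makes the molecule an acylsilane with a second silicon one carbon away from the carbonyl carbon, an open chain with no ring and no formal charge. The reaction as drawn is `C[Si](C)(C)[C:1]([CH2:5][SiH:8](C)C)=[O:3]>>C[Si](C)(C)[C:1](=[CH2:5])[O:3][SiH:8](C)C`. As drawn, from left to right, this step is a 1,3-shift of a silyl group from carbon to oxygen.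

Read the atoms along the chain Si8, C5, C1, O3: four atoms in a row, with Si8 at one end and O3 at the other. In the reactant, Si8 and O3 share no bond. At silicon, Si8-C5 breaks and Si8-O3 forms. Between the remaining atoms, C5-C1 rises to a double bond and C1-O3 drops to a single bond. Si8 keeps both methyl groups and its hydrogen, so the dimethylsilyl group shifts whole. C5 keeps its two hydrogens. The trimethylsilyl group stays on C1, and its bond to C1 is absent from the list of changes. The two sides are isomers, with the same atoms and no formal charges. New in `[CH2:5]=[C:1]([O:3][SiH:8](C)C)[Si](C)(C)C` is a terminal methylene, C5, double-bonded to C1, and an oxygen, O3, bridging C1 and Si8. This makes the product a silyl enol ether, with C1 bearing the trimethylsilyl group, O3 and C5.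

The geometries come from B3LYP-D3(BJ)/def2-SVP; the barriers, electronic energies in the gas phase, count from the reactant at its lowest located minimum. At M06-2X/def2-TZVP this step's barrier is 29.8 kcal/mol, at ωB97M-V/def2-TZVP 29.1 kcal/mol: a move by -0.7 kcal/mol. Eight of ten of the 118 steps of its class computed alike show a move between -0.9 kcal/mol and -0.4 kcal/mol, with a median of -0.6 kcal/mol: this step lies inside that span. In eight of ten or more of these steps the class's median, added to the barrier at M06-2X/def2-TZVP, gave the barrier at ωB97M-V/def2-TZVP to within 0.3 kcal/mol: on a next step of the class computed alike allow for that much. For this step too the sum came within the allowance: 29.2 kcal/mol, 0.1 kcal/mol from its barrier at ωB97M-V/def2-TZVP; taken as it is, the barrier at M06-2X/def2-TZVP misses that at ωB97M-V/def2-TZVP by 0.7 kcal/mol; this step is one of the 118 steps counted.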